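A forecaster working blind had the structures, the bonds that change and the question asked, and it had no number from the calculation. It had no barrier, no distance and no bond order to lean on. The step it looked at is this one: `COC(=O)[C:5]([CH2:6][C@@H:1](OC)[CH:7]=[CH2:8])=[CH2:3]>>COC(=O)[C:5](=[CH2:6])[CH2:3][CH2:8]/[CH:7]=[CH:1]\OC`.

The step drawn here, read from left to right, is a Cope rearrangement.

C1 carries the methoxy group and C5 carries the ester group, while C8 and C3 are unsubstituted methylene ends. C1-C6 breaks and C8-C3 forms. C7-C1 and C6-C5 each rise to a double bond, and C8-C7 and C5-C3 each drop to a single bond. The path in question passes through a boat: at the transition state the reacting atoms form a ring of six atoms, laid out roughly as in the boat form of cyclohexane.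

The forecaster reasoned that the boat would pay a penalty for eclipsing of the central carbons. It also expected an unfavorable interaction between the two allyl pi systems. It expected the substituents to bring the barrier under that of the parent case. The forecaster reasoned that the methoxy group on C1 would loosen the breaking bond. It expected the ester group on C5 to tighten the forming bond. The forecaster concluded that C1-C6 should be the shorter of the two changing bonds at the transition state, and that C8-C3 should be the longer. The forecaster reasoned that the step would trade a terminal vinyl group for an internal double bond bearing the methoxy group, and that the ester would stay conjugated. It concluded that the transition state should be central.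

For the energies, the setting, unless another is named: free energy (harmonic, 1 M), PBE0-D3(BJ)/def2-TZVP//B3LYP-D3(BJ)/def2-SVP, the gas phase, with a barrier measured from the reactant at its lowest located minimum. Keeping the structures of the saddle point and of the minima on both sides as B3LYP-D3(BJ)/def2-SVP gave them, the barrier in free energy (harmonic, 1 M) above the reactant at its lowest located minimum in the gas phase is 36.5 kcal/mol at B3LYP-D3(BJ)/def2-SVP, 40.2 kcal/mol at B3LYP/6-31G(d), 42.6 kcal/mol at M06-2X/6-31G(d), 43.9 kcal/mol at ωB97X-D/def2-TZVP and 38.3 kcal/mol at PBE0-D3(BJ)/def2-TZVP. The blind forecast of 38.0 kcal/mol for the barrier in free energy (harmonic, 1 M) above the reactant at its lowest located minimum at PBE0-D3(BJ)/def2-TZVP//B3LYP-D3(BJ)/def2-SVP in the gas phase turned out 0.3 kcal/mol too low, which counts as a hit. The overall balance of the step comes out as a reaction energy of -1.7 kcal/mol at PBE0-D3(BJ)/def2-TZVP//B3LYP-D3(BJ)/def2-SVP in the gas phase, in free energy (harmonic, 1 M), between the reactant and the product, each at its lowest located minimum.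

Next comes the geometry of the saddle point. The bond that forms ends the path with a C8-C3 distance of 1.55 Å at the product end of the path, and the optimised saddle point has a C8-C3 distance of 2.26 Å at the transition state. The forecast of 2.28 Å for C8-C3 turned out 0.02 Å too long, which counts as a hit. The bond that breaks starts the path with a C1-C6 distance of 1.55 Å at the reactant end of the path and comes to a C1-C6 distance of 2.21 Å at the transition state. The forecast of 2.10 Å for C1-C6 turned out 0.11 Å too short, which counts as a hit.

How far have the bonds come at that point? Charges are IAO charges and bond orders are Wiberg bond orders in the IAO basis, at B3LYP-D3(BJ)/def2-SVP. The two sigma bonds in play stand at a C8-C3 bond order of 0.36 at the transition state and a C1-C6 bond order of 0.39. Another pair of bonds stands at a C7-C1 bond order of 1.37 and a C6-C5 bond order of 1.39. The remaining pair stands at a C8-C7 bond order of 1.51 and a C5-C3 bond order of 1.45. C8-C3 has covered 37% of the way to its product bond order, and C1-C6 has covered 59% of the way to its product bond order. The two forming and breaking bonds have made 48% of their change in bond order on average, and the calculation assigns the step a synchronicity of 0.77 at the transition state. The path runs in one stage. The blind forecast that the transition state would be central holds: the transition state is central.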